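Look at what sits on the reacting atoms in `C[N-:9][N+:3]#[C:4]C(F)(F)F.CN(C)C(=O)[C:8](C)=[CH2:6]>>CN(C)C(=O)[C@@:8]1(C)[C:4](C(F)(F)F)=[N:3][N:9](C)[CH2:6]1`. C4 carries a trifluoromethyl group and N9 carries a methyl group. C8 carries a methyl group and a dimethylamide group, and C6 is a methylene end. The step drawn here, read from left to right, is a 1,3-dipolar cycloaddition of a nitrile imine to an alkene. The bonds C4-C8 and N9-C6 form, N3-C4 drops from a triple to a double bond, and C8-C6 drops to a single bond. The product holds a ring of five atoms.

What might you conclude from the drawing alone? The forecaster reasoned that the trifluoromethyl group on C4 should make the dipole electron-poor. It reasoned that the amide group on C8 should make the alkene electron-poor as well. The forecaster concluded that the frontier orbitals would match only moderately. The methyl group on C8 was thought to push the barrier up. For the reaction energy, the forecaster argued that a pi bond of the alkene and a pi bond of the dipole would be traded for two new sigma bonds. It expected a release of energy that the new quaternary center at C8 would temper.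

So how high is the barrier? Unless something else is named, barriers are counted from the separated molecules and given in electronic energy, in the gas phase, at ωB97M-V/def2-TZVP//B3LYP-D3(BJ)/def2-SVP. Start from the bare electronic energy, where the calculation arrives at a barrier that comes to 7.2 kcal/mol in electronic energy above the separated molecules at ωB97M-V/def2-TZVP//B3LYP-D3(BJ)/def2-SVP in the gas phase. The blind forecast of 14.0 kcal/mol for the barrier in electronic energy above the separated molecules at ωB97M-V/def2-TZVP//B3LYP-D3(BJ)/def2-SVP in the gas phase lies 6.8 kcal/mol over the calculated value.

Now you can go through the other kinds of energy, one at a time. Zero-point energy is the vibrational energy that a molecule keeps in its lowest state. Put that term in and you arrive at a barrier that comes to 8.6 kcal/mol in electronic energy with zero-point energy above the separated molecules at ωB97M-V/def2-TZVP//B3LYP-D3(BJ)/def2-SVP in the gas phase. Enthalpy comes next, with a barrier that comes to 7.9 kcal/mol in enthalpy above the separated molecules at ωB97M-V/def2-TZVP//B3LYP-D3(BJ)/def2-SVP in the gas phase. What about free energy? Here you read a barrier that comes to 23.1 kcal/mol in free energy (harmonic, 1 atm) above the separated molecules at ωB97M-V/def2-TZVP//B3LYP-D3(BJ)/def2-SVP in the gas phase. Treat the low modes separately and you have a barrier that comes to 23.5 kcal/mol in free energy (low modes after Grimme, 1 atm) above the separated molecules at ωB97M-V/def2-TZVP//B3LYP-D3(BJ)/def2-SVP in the gas phase. Then take the other standard state. The harmonic treatment now gives a barrier that comes to 21.2 kcal/mol in free energy (harmonic, 1 M) above the separated molecules at ωB97M-V/def2-TZVP//B3LYP-D3(BJ)/def2-SVP in the gas phase. The treated low modes give a barrier that comes to 21.6 kcal/mol in free energy (low modes after Grimme, 1 M) above the separated molecules at ωB97M-V/def2-TZVP//B3LYP-D3(BJ)/def2-SVP in the gas phase.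

Where else could you start the count? The two partners can first form a complex. From that zero, you find a barrier that comes to 15.3 kcal/mol in electronic energy above the complex of the two partners at ωB97M-V/def2-TZVP//B3LYP-D3(BJ)/def2-SVP in the gas phase. The same zero also carries a barrier that comes to 17.2 kcal/mol in free energy (low modes after Grimme, 1 atm) above the complex of the two partners at ωB97M-V/def2-TZVP//B3LYP-D3(BJ)/def2-SVP in the gas phase. How far apart do the two zeros lie? Counted from the complex of the two partners the barrier in electronic energy at B3LYP-D3(BJ)/def2-SVP in the gas phase is 11.8 kcal/mol higher than counted from the separated molecules. Keep basis-set superposition in mind: with a double-zeta basis, partners that sit close use each other's basis functions, so the complex and the saddle point both come out a few kcal/mol too low relative to the separated molecules.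

Where does the step lead? It has a reaction energy of -71.0 kcal/mol in electronic energy between the separate, relaxed molecules of the two sides at ωB97M-V/def2-TZVP//B3LYP-D3(BJ)/def2-SVP in the gas phase. The blind forecast of -47.0 kcal/mol for the reaction energy in electronic energy between the separate, relaxed molecules of the two sides at ωB97M-V/def2-TZVP//B3LYP-D3(BJ)/def2-SVP in the gas phase lies 24.0 kcal/mol over the calculated value. The path itself has a reaction energy of -60.5 kcal/mol in electronic energy between the minima at the two ends of the path at ωB97M-V/def2-TZVP//B3LYP-D3(BJ)/def2-SVP in the gas phase.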